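Frontier orbitals to begin with, and for those I need to know who is who: partner A is `[CH2:9]=[N+:3]([O-:7])CC`, which bears N3, O7 and C9, and partner B is `[S:1]=[C:4]=[N:5]c1ccccc1`, which bears S1, C4 and N5. Partner A has the HOMO of partner A at -6.1 eV at B3LYP-D3(BJ)/def2-SVP and the LUMO of partner A at -0.7 eV at B3LYP-D3(BJ)/def2-SVP. Partner B has the HOMO of partner B at -6.4 eV at B3LYP-D3(BJ)/def2-SVP and the LUMO of partner B at -1.4 eV at B3LYP-D3(BJ)/def2-SVP. Pairing each filled level with the other molecule's empty one, the gap from the HOMO of partner A to the LUMO of partner B at B3LYP-D3(BJ)/def2-SVP, 4.7 eV, is smaller than the gap from the HOMO of partner B to the LUMO of partner A at B3LYP-D3(BJ)/def2-SVP, 5.7 eV. I come back to this pairing at the charge question.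

Now the drawing: `CC[N+:3](=[CH2:9])[O-:7].c1ccc([N:5]=[C:4]=[S:1])cc1>>CC[N:3]1[CH2:9][S:1]/[C:4](=[N:5]\c2ccccc2)[O:7]1`. The step drawn here, read from left to right, is a 1,3-dipolar cycloaddition of a nitrone to an isothiocyanate. This way round at the carbon-sulfur double bond is one of several ways in which these two partners could add: at either double bond of the isothiocyanate group, and either way round at each; calculation alone does not settle which way such partners take in an experiment.

Reading the labels: partner A carries a formal plus on N3 and a formal minus on O7, an ethyl group sits on N3, and C9 is a methylene end. Partner B has a phenyl group on N5, and C4 stands between S1 and N5. The product holds a five-membered ring of nitrogen, carbon, sulfur, carbon and oxygen, with the phenyl-bearing nitrogen outside it. Two bonds form: C9-S1 and O7-C4. C9-N3 drops to a single bond, and S1-C4 drops to a single bond. Open questions: how long are the new bonds at the transition state, which of them has come further, and which way does charge move? And what does it cost to bend each partner into shape?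

A note on terms: by bond order is meant the Wiberg bond order in the IAO basis, by charge the IAO charge, at B3LYP-D3(BJ)/def2-SVP. The optimised saddle point, with a single imaginary frequency of 274i cm-1, has C9-S1 at 2.73 Å and O7-C4 at 1.80 Å at the transition state. For scale, the closed ring has a C9-S1 distance of 1.86 Å at the product end of the path and an O7-C4 distance of 1.38 Å. Back at the saddle point, the new bonds carry a C9-S1 bond order of 0.22 at the transition state and an O7-C4 bond order of 0.48. The old bonds in that structure carry a C9-N3 bond order of 1.57, an S1-C4 bond order of 1.48 and an N3-O7 bond order of 1.14.

Which new bond has come further? At the transition state, O7-C4 is further along than C9-S1. Counted as progress, C9-S1 has made 23% of its change in bond order at the transition state, and O7-C4 has made 46% of its change in bond order. And where on the path does this structure lie? This is an early transition state, and the two forming bonds have made 34% of their change in bond order on average at the transition state. Along the path the bonds change in one stage.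

Now the charge question, with that orbital pairing in mind: partner A has given up 0.26 e of charge at the transition state, and partner B has taken up 0.26 e of charge at the transition state.

On to energies. Unless something else is named, barriers are counted from the complex of the two partners and given in electronic energy, in the gas phase, at ωB97M-V/def2-TZVP//B3LYP-D3(BJ)/def2-SVP. What does the bending cost? The electronic distortion energy of partner A at B3LYP-D3(BJ)/def2-SVP in the gas phase, 5.5 kcal/mol, is smaller than that of partner B, 23.3 kcal/mol. Against that stands an electronic interaction energy of -21.5 kcal/mol between the two distorted partners at the transition state at B3LYP-D3(BJ)/def2-SVP in the gas phase. The 5.5 kcal/mol of electronic energy to distort partner A, the 23.3 kcal/mol of electronic energy to distort partner B and the electronic interaction energy of -21.5 kcal/mol between them add up to the barrier of 7.3 kcal/mol in electronic energy above the separated molecules at B3LYP-D3(BJ)/def2-SVP in the gas phase.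

How high is the step overall? The calculation gives a barrier of 15.9 kcal/mol above the complex of the two partners, in electronic energy at ωB97M-V/def2-TZVP//B3LYP-D3(BJ)/def2-SVP in the gas phase. Where does the step end? It closes with a reaction energy that comes to -12.7 kcal/mol between the minima at the two ends of the path, in electronic energy at ωB97M-V/def2-TZVP//B3LYP-D3(BJ)/def2-SVP in the gas phase.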